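`c1c([C@@H:7](C)[C:6]([NH:3][c:4]2nccc[c:5]2C)=[O:2])cc(c(-c2ccccc2)c1)F`

A: Look first at the groups around C6-N3: C6 carries O2 and the branched carbon C7, while N3 carries H3 and a pyridine ring, joined through C4.

`c1c([C@@H:7](C)[C:6]([NH:3][c:4]2nccc[c:5]2C)=[O:2])cc(c(-c2ccccc2)c1)F`

B: The step is a rotation around the bond from carbon to nitrogen of an N-aryl amide.

A: The ring nitrogen sits on one side of C4, and C5, with its methyl group, sits on the other. C7 holds a methyl group and a fluorinated biphenyl group.

B: The origin of the energies and geometries is OrbMol v2, which is a neural network potential.

A: First, though, the blind forecast.

B: The forecaster read the start as the less favoured amide form, with the pyridine ring across from O2 and pressed against the branched C7. It therefore reasoned that a barrier counted from this strained form would come out below one counted from the stable form. It judged that the saddle point required turning C6-N3 until the donation from the nitrogen lone pair into the carbonyl was lost. It took that donation to be already weakened by the electron-poor pyridine ring, which placed the barrier below that of an aliphatic secondary amide. It thought the methyl group on C5 turned the ring out of the amide plane, restoring a little amide character while adding little strain at the saddle point, where the ring could find room. It also judged that crowding at C7 hurt the start more than the saddle point, trimming the barrier further. Finally, it pictured the axis stretching as it lost its partial double bond and the nitrogen pyramidalised.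

A: Where do the groups on N3 go?

B: At the start H3 stands on the side of O2, and at the end C4 does. At the saddle point the torsion angle O2-C6-N3-H3 comes to 80°; it is about 10° at the start and about -160° at the end. The torsion angle O2-C6-N3-C4 runs from about 175° through -61° in the transition structure to about -5°. At the transition state both groups on N3 lean toward O2, one on each face of the carbonyl plane.

A: What does the axis do?

B: At the start C6-N3 is 1.38 Å, at the transition state 1.45 Å, at the end 1.37 Å. The guess for the axis at the transition state, 1.44 Å, came out 0.01 Å too short.

A: And the neighbouring bonds?

B: C6-O2 moves from 1.21 Å at the start to 1.20 Å in the transition structure and to 1.21 Å at the end. C6-C7 moves from 1.53 Å through 1.51 Å in the transition state to 1.53 Å.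

A: How does N3 look along the way?

B: At the transition state the total of the bond angles around N3 comes to about 350°; it is 359° at the start and 356° at the end.

A: Does the pyridine ring stay put?

B: The departure from flat about C4-N3 runs from about 60° at the start to about 25° at the saddle and to about 55° at the end. A turn about C4-N3 comes with the motion.

A: What does the passage cost?

B: The scale is gas-phase electronic energy, from the starting minimum, if nothing else is said. The computation gives a climb of 14.1 kcal/mol in electronic energy to the saddle point. A single initial conformer stands behind the barrier. The guess for the barrier in electronic energy, 14.5 kcal/mol, ended up 0.4 kcal/mol too high.

A: Which minimum lies on top?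

B: The second minimum sits 1.0 kcal/mol above the first in electronic energy. That leaves 13.1 kcal/mol in electronic energy for the reverse step.

A: And in free energy?

B: In free energy at 298 K, the end minus the start is 0.7 kcal/mol. The vibrational treatment yields 13.0 kcal/mol as the free energy of activation at 298 K (low modes after Grimme).

A: What stands behind these numbers?

B: The potential imitates ωB97M-V/def2-TZVPD.

A: And what stayed unexplored?

B: Only one of the two paths over the top was calculated.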